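On seeing the two small molecules, the forecaster pictured a single motion in which the N-H bond of one adds across the carbonyl group of the other. What do the drawn structures themselves say? The reaction is `[O:6]=[CH2:3].O=[NH:4]>>O=[N:4][O:6][CH3:3]`, and partner A is `[NH:4]=O`, which bears H4 and N4, and partner B is `[CH2:3]=[O:6]`, which bears C3 and O6. C3-H4 forms, O6-N4 forms, N4-H4 breaks, and C3-O6 drops to a single bond. The four reacting atoms close a ring of four at the transition state.

How high should the barrier be? The forecaster reasoned that the N-H bond would be weak, since its loss should leave a stable fragment. It reasoned that the hydrogen would move like a hydride toward the carbonyl carbon, while the nitrogen lone pair was expected to reach for the oxygen; this second polarity is mistaken, since the oxygen is the nucleophilic end of a carbonyl group. On that mistaken premise, the forecaster thought that both polarities would suit the partners, so the usual penalty of a four-membered arrangement should be softened. The forecaster argued that bent partial bonds and the pyramidalising carbon would still cost energy. With a product expected to lie below the reactants, the barrier should fall between that of an ordinary four-centre addition and that of a radical combination.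

What of the geometry? The forecaster expected the hydrogen transfer to be the more advanced event, because the N-H bond should be weak and the carbon should accept a hydride readily. The new bond to carbon was expected to be stretched beyond its normal length yet clearly forming. The forecaster thought that the nitrogen-oxygen bond would form more slowly, since such single bonds were thought to be long and weak. From one bond partly made, the other only starting and a product somewhat below the reactants, the forecaster concluded that the transition state would be central.

Now to the calculation, beginning with geometry. How long is the new bond to carbon at the saddle point? The optimised structure has a C3-H4 distance of 1.39 Å at the transition state, against a C3-H4 distance of 1.10 Å at the product end of the path. On this length, the blind forecast of 1.35 Å for C3-H4 at the transition state was 0.04 Å too short, which counts as a hit. What must be known next is the separation of oxygen and nitrogen. The same structure shows an O6-N4 distance of 2.05 Å, and the path ends with an O6-N4 distance of 1.41 Å at the product end of the path. The blind forecast of 1.80 Å for O6-N4 at the transition state was 0.25 Å too short. The breaking bond is found with an N4-H4 distance of 1.41 Å, starting from an N4-H4 distance of 1.06 Å at the reactant end of the path.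

Lengths alone do not tell how far each bond has come; bond orders are needed, and a convention for them: charges are IAO charges and bond orders are Wiberg bond orders in the IAO basis, at B3LYP-D3(BJ)/def2-SVP. By that measure C3-H4 stands at 44% of its change in bond order at the transition state, and O6-N4 stands at 34% of its change in bond order. For the bond to nitrogen, N4-H4 stands at 49% of its change in bond order. As to timing, along the path N4-H4 and C3-H4 change together, and the path runs in one stage. Over all of them, on average the three forming and breaking bonds stand at 43% of their change in bond order at the transition state. Where does that place the saddle point? The blind forecast that the transition state would be central holds: the transition state is central.

Does charge move between the molecules? In the computed structure partner A has given up 0.23 e of charge at the transition state. On the migrating hydrogen there is a charge of 0.23 e on H4 at the reactant end of the path and then a charge of 0.11 e on H4 at the transition state.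

What remains is the energy, which needs a convention too: energies are given in electronic energy at ωB97M-V/def2-TZVP//B3LYP-D3(BJ)/def2-SVP in the gas phase, unless something else is named, and a barrier is counted from the complex of the two partners. What does each molecule pay to reach its shape at the saddle point? For that question, the 17.1 kcal/mol of electronic energy to distort partner A, the 10.4 kcal/mol of electronic energy to distort partner B and the electronic interaction energy of -6.8 kcal/mol between them add up to the barrier of 20.7 kcal/mol in electronic energy above the separated molecules at B3LYP-D3(BJ)/def2-SVP in the gas phase. Across the whole path the calculation finds a reaction energy in electronic energy between the minima at the two ends of the path at ωB97M-V/def2-TZVP//B3LYP-D3(BJ)/def2-SVP in the gas phase that comes to -15.1 kcal/mol. The climb itself comes out as a 34.2 kcal/mol barrier in electronic energy above the complex of the two partners at ωB97M-V/def2-TZVP//B3LYP-D3(BJ)/def2-SVP in the gas phase. Concerning the height, the blind forecast of 30.0 kcal/mol for the barrier in electronic energy above the complex of the two partners at ωB97M-V/def2-TZVP//B3LYP-D3(BJ)/def2-SVP in the gas phase was 4.2 kcal/mol too low.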